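Drawn as `[cH:9]1[cH:11][n:3][n:7][cH:1][n:5]1.C/[CH:6]=[CH:10]/Sc1ccccc1>>C[C@H:6]1[C@@H:11]2[CH:9]=[N:5][C@@H:1]([N:7]=[N:3]2)[C@@H:10]1Sc1ccccc1`, the reaction joins the triazine ring `[cH:9]1[cH:11][n:3][n:7][cH:1][n:5]1` to a propenyl partner: C1, which stands between N5 and N7, meets C10, and C11 meets C6. Two new bonds form, C1-C10 and C11-C6, and in the drawn adduct N3-N7 rises to a double bond, as does C9-N5, while C6-C10 drops to a single bond. The methyl group sits on C6 in both members. The one change sits on C10, an atom that gains a bond: the phenylthio group in `C/C=C/Sc1ccccc1` and the dimethoxyboryl group in `C/C=C/B(OC)OC`.

The forecaster pictured the ring as an electron-poor diene that would take electrons from the alkene, and it reasoned that the barrier should follow how electron-rich the alkene is. It reasoned that a sulfur lone pair conjugated with the alkene would push up the filled orbital. The forecaster thought that the empty p orbital on boron would withdraw from the double bond, and it argued that the methoxy oxygens would only blunt this. A weaker orbital match with the ring should then give the boron partner the higher barrier. The forecaster expected the phenylthio member to have the lower barrier, by a gap that the placement of sulfur on C10 would trim somewhat.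

What follows is electronic energy at ωB97M-V/def2-TZVP on geometries from B3LYP-D3(BJ)/def2-SVP in the gas phase wherever nothing else is named, with each barrier counted from the separated molecules. The blind forecast that the phenylthio member would have the lower barrier does not hold: the barrier in electronic energy above the separated molecules at ωB97M-V/def2-TZVP//B3LYP-D3(BJ)/def2-SVP in the gas phase for the dimethoxyboryl member, 17.3 kcal/mol, is lower than that for the phenylthio member, 22.1 kcal/mol. As to the size of the separation, the blind forecast of 3.5 kcal/mol for the gap by which the phenylthio member would lie below the other, both barriers taken in electronic energy above the separated molecules at ωB97M-V/def2-TZVP//B3LYP-D3(BJ)/def2-SVP in the gas phase, came out 8.3 kcal/mol too large. Passing from the one group on C10 to the other, the barrier in electronic energy above the separated molecules at ωB97M-V/def2-TZVP//B3LYP-D3(BJ)/def2-SVP in the gas phase of the dimethoxyboryl member lies 4.8 kcal/mol below that of the phenylthio member.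

The next question concerns the bond that reaches the substituted carbon, C1-C10, read beside its partner C11-C6. C1-C10 at the transition state of the phenylthio member, 2.16 Å, is longer than C11-C6, 2.09 Å, and C11-C6 at the transition state of the dimethoxyboryl member, 2.10 Å, is shorter than C1-C10, 2.14 Å. Progress along each bond is a second question, and by bond order is meant the Wiberg bond order in the IAO basis, at B3LYP-D3(BJ)/def2-SVP. The two members are about the same in the C11-C6 distance, the C1-C10 distance, the share of its change in bond order that C11-C6 has made and the share of its change in bond order that C1-C10 has made, all at the transition state. C11-C6 and C1-C10 are about equally far along at the transition state of the dimethoxyboryl member. Placed along the path, the transition state is central in both members.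

The step ends in the bicyclic adducts `C[C@@H]1[C@@H](Sc2ccccc2)[C@H]2N=C[C@@H]1N=N2` and `COB(OC)[C@@H]1[C@@H]2N=C[C@@H](N=N2)[C@H]1C`, and the reaction energy in electronic energy between the separate, relaxed molecules of the two sides at ωB97M-V/def2-TZVP//B3LYP-D3(BJ)/def2-SVP in the gas phase for the phenylthio member, -17.2 kcal/mol, and that for the dimethoxyboryl member, -16.9 kcal/mol, are about the same. The pair of barriers closes the comparison: the barrier in electronic energy above the separated molecules at B3LYP-D3(BJ)/def2-SVP in the gas phase for the dimethoxyboryl member, 13.3 kcal/mol, is lower than that for the phenylthio member, 17.2 kcal/mol.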